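I start at the reactant end, with every bond as drawn. One partner is `CC[C:1]#[N+:3][O-:5]`. It has an ethyl group on C1, a triple bond from C1 to N3, and O5 on N3. N3 carries the formal positive charge and O5 the negative one. The other partner is `O=C1C=C(Cl)C(=O)[CH:8]=[CH:9]1`, a six-membered ring with two carbonyl groups. One of its ring double bonds carries chlorine. The other one is C8-C9, and each of its two carbons holds a hydrogen.

The product is `CC[C:1]1=[N:3][O:5][C@H:9]2C(=O)C=C(Cl)C(=O)[C@@H:8]12`. I read off what must happen. C1-C8 forms. O5-C9 forms. C1-N3 drops to a double bond. C8-C9 drops to a single bond. The reacting atoms C1, N3, O5, C9 and C8 form a ring of five atoms at the transition state. The side of the carbonyl-bearing ring that bears chlorine is drawn the same in reactant and product.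

I write down my questions. Where on the path does the transition state lie? How high is it? Does the path have one stage or several? How long are the two new bonds at each end of the stretch in which the bonds change?

I need conventions before any number. On energies: barriers are counted from the complex of the two partners; unless something else is named they are given in electronic energy, in the gas phase, at B3LYP-D3(BJ)/def2-SVP. On bonding: by bond order is meant the Wiberg bond order in the IAO basis, by charge the IAO charge.

Now I walk the path. I look at the gaps between C1 and C8 and between O5 and C9. 4% into the stretch of the path in which the bonds change, the electronic energy at B3LYP-D3(BJ)/def2-SVP in the gas phase stands at 6.3 kcal/mol above the complex of the two partners; C1-C8 is 2.59 Å long (bond order 0.06), O5-C9 is 2.51 Å long (0.07).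

Next I ask about the shape of the path. The calculation finds that along the path the bonds change in one stage.

Then I look for the top. On the path, the transition state comes at 42% of the stretch of the path in which the bonds change. I want the two gaps at that place. 42% into the stretch of the path in which the bonds change, the electronic energy at B3LYP-D3(BJ)/def2-SVP in the gas phase stands at 13.6 kcal/mol above the complex of the two partners; C1-C8 is 2.14 Å long (bond order 0.33), O5-C9 is 2.20 Å long (0.27). As for its position, judged by how far the bond changes have come, the transition state is early.

That gives me the height. The path's own level yields a barrier in electronic energy above the complex of the two partners at B3LYP-D3(BJ)/def2-SVP in the gas phase that comes to 13.6 kcal/mol. A second level on the same geometry yields a barrier in electronic energy above the complex of the two partners at ωB97M-V/def2-TZVP//B3LYP-D3(BJ)/def2-SVP in the gas phase that comes to 15.4 kcal/mol.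

How far along does each new bond reach its midpoint? For the carbon-carbon bond, C1-C8 is half changed at 52% of the stretch of the path in which the bonds change. For the carbon-oxygen bond, O5-C9 is half changed at 59% of that stretch.

I go on to the product end. What I look at there is again the two new bonds, and where the energy stands. 97% into the stretch of the path in which the bonds change, the electronic energy at B3LYP-D3(BJ)/def2-SVP in the gas phase stands at 16.7 kcal/mol below the complex of the two partners; C1-C8 is 1.57 Å long (bond order 0.91), O5-C9 is 1.60 Å long (0.82).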